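`C/[N:7]=[C:2](\c1ccccc1)[O:3][c:5]1ccccc1>>C[N:7]([C:2](c1ccccc1)=[O:3])[c:5]1ccccc1`

`C/[N:7]=[C:2](\CC#N)[O:3][c:5]1ccccc1>>C[N:7]([C:2](CC#N)=[O:3])[c:5]1ccccc1`

Each of the two reactions drawn here, read from left to right, is a Chapman rearrangement.

Both reactions share one reacting core. In the phenyl member and in the cyanomethyl member alike, the reactant is an aryl imidate: C2 is double-bonded to N7 and single-bonded to O3, N7 carries a methyl group, and O3 carries an unsubstituted phenyl ring through its ring carbon C5. This ring is the migrating group. In each reaction C5-N7 forms and C5-O3 breaks, so the ring passes from oxygen to nitrogen by way of C5. In the same step O3-C2 rises to a double bond and C2-N7 drops to a single bond.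

The one group that is changed is the third substituent on C2. In the phenyl member it is a phenyl ring attached directly to C2; in the cyanomethyl member it is a methylene carbon attached to C2 and bearing a cyano group. C2 neither gains nor loses a bond as drawn, only its bonds to O3 and N7 change order, and the bond from C2 to the varied group stays intact. The varied group therefore sits on the atom next to both N7 and O3, the two atoms that gain and lose a bond to C5.

Each product is a tertiary amide in which N7 bears the methyl group, the migrated ring and the carbonyl carbon C2, with O3 as the carbonyl oxygen. The phenyl member gives a benzamide, and the cyanomethyl member gives a cyanoacetamide.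

Each structure is the one optimised at B3LYP-D3(BJ)/def2-SVP, whatever the level of its energy; a barrier means, for both members, the height above the reactant at its lowest located minimum; electronic energy and the gas phase hold for every barrier here; which barrier is the lower is said only for gaps over 1.0 kcal/mol.

The phenyl member's barrier stands at 39.2 kcal/mol and the cyanomethyl member's at 42.7 kcal/mol at B3LYP/def2-SVP; between the two lies a gap of 3.5 kcal/mol, the phenyl member being the lower.

At B3LYP-D3(BJ)/def2-SVP, the phenyl member has a barrier of 39.3 kcal/mol and the cyanomethyl member one of 42.5 kcal/mol; between the two lies a gap of 3.2 kcal/mol, the phenyl member being the lower.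

Going from B3LYP/def2-SVP to B3LYP-D3(BJ)/def2-SVP, the barrier of the phenyl member moves by +0.1 kcal/mol, that of the cyanomethyl member by -0.2 kcal/mol; the cyanomethyl member's barrier less the phenyl member's makes a gap of +3.5 kcal/mol before the change and of +3.2 kcal/mol after, a move of 0.3 kcal/mol.

Among 178 counted pairs that 132 reactions of the class form, a single barrier moves by a median of 0.2 kcal/mol, the gap of a pair by a median of 0.2 kcal/mol, signs left aside; eight of ten gaps keep within 0.8 kcal/mol; 94 of the pairs have a gap that is called at B3LYP/def2-SVP: at B3LYP-D3(BJ)/def2-SVP the order is kept in 86 of these, turned round in none and too close to call in 8; this pair is one of those counted.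

With a further pair of the class in view, what the gap is at B3LYP/def2-SVP serves as the estimate at B3LYP-D3(BJ)/def2-SVP, and 0.8 kcal/mol is what eight of ten keep within; a barrier by itself moves by 0.2 kcal/mol in the median, no further than a gap (0.2 kcal/mol); none of these numbers says how accurate either level is.

The gap of this pair moves by 0.3 kcal/mol, which lies within the 0.8 kcal/mol of eight in ten; the pair's order holds: the phenyl member has the lower barrier at B3LYP/def2-SVP and at B3LYP-D3(BJ)/def2-SVP.

How often such an estimate holds was counted on some computed cases of the class; for further cases it may hold less often.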